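The question: how high is the barrier of the step `CC(=O)N1CCC2(CC1)c1[nH]c3ccccc3c1C[C@H](c1nc(-c3ccccc3)c[nH]1)[N@@+:9]2([CH2:4][CH:6]=[CH2:7])[O-:5]>>n1c([C@H]2Cc3c(C4(CCN(CC4)C(=O)C)[N:9]2[O:5][CH2:7][CH:6]=[CH2:4])[nH]c2ccccc32)[nH]cc1-c1ccccc1`, and how long are C7-O5 and C4-N9 at its transition state?

The forecaster reasoned that the charge-separated nitrogen-oxygen unit should become a neutral one and that the step should release energy. It thought that moving the allyl group away from the tetrasubstituted nitrogen should lower the barrier somewhat. Against this, the forecaster reasoned that the imidazole hydrogen should form a weak contact to O5 and favour the reactant strongly in the gas phase. It expected that contact to fade as O5 gave up negative charge, which should make the barrier of this reactant exceed that of a bare amine oxide. The forecaster judged the barrier by balancing these two effects. It reasoned that a step releasing this energy should have an early transition state. The forecaster expected C4-N9 to be substantially stretched at that point, helped by the tetrasubstituted nitrogen. It expected the new C7-O5 bond to remain long there, with the anionic oxygen able to reach the terminal alkene carbon.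

Read left to right, the step is a [2,3]-sigmatropic shift of an N-allyl amine oxide.

In the reactant, N9 bears a positive formal charge and O5 a negative one. N9 is bonded to C4 of the allyl group, whose double bond joins C6 and C7. In the product, C7-O5 is the new bond, C4-N9 is lost, C6-C4 becomes double and C7-C6 becomes single. N9 and O5 carry no formal charge there.

The origin of coordinates and energies is OrbMol v2 (a neural network potential). Barriers count from the starting minimum, in gas-phase electronic energy.

Now the energies. The step comes with a -4.1 kcal/mol reaction energy between the path's two minima. Its height in the calculation is a barrier of 25.1 kcal/mol. The blind guess of 17.0 kcal/mol for the barrier ended up 8.1 kcal/mol too low. The barrier is that of one initial conformer.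

How far have the bonds changed at the saddle point? GFN2-xTB supplied the bond orders, of Wiberg's kind. The saddle point has C7-O5 with a bond order of 0.43 at the transition state and C4-N9 with a bond order of 0.31. Beside them stand C6-C4 with a bond order of 1.52 and C7-C6 with a bond order of 1.42. Together, these four bond orders put the transition state later than the early one that was forecast.

Now the lengths, beginning with the new bond. The product has C7-O5 measuring 1.44 Å at the path's product end, and the saddle point has C7-O5 of length 1.97 Å at the transition state. The forecast of 2.10 Å for C7-O5 came out 0.13 Å too long.

The bond that breaks comes next. The optimised reactant has C4-N9 measuring 1.52 Å at the path's start, and the saddle point has C4-N9 of length 2.11 Å at the saddle point. The guess of 1.95 Å for C4-N9 came out 0.16 Å too short. The potential aims to copy ωB97M-V/def2-TZVPD. The energy of the saddle point was lowered by three tenths of a kcal/mol, a shift fitted to DFT on steps of this kind. The drawing leaves out a hydrogen bond from a hydrogen on nitrogen to O5, present at the start.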